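`C1CC1[N+:5](=[CH2:6])[O-:3].C1C[CH:1]=[CH:8]1`

Start with the drawing, and take the groups atom by atom. On the left, a three-membered carbon ring hangs on N5, the positively charged nitrogen. N5 also carries O3, which bears the negative charge, and it has a double bond to the methylene end, C6. On the right stands a four-membered carbon ring, and its double bond joins C1 and C8. So each of those two alkene carbons sits inside that ring.

Here is the step as drawn: `C1CC1[N+:5](=[CH2:6])[O-:3].C1C[CH:1]=[CH:8]1>>C1CC1[N:5]1[CH2:6][C@H:8]2CC[C@H:1]2[O:3]1`.

As drawn, from left to right, this step is a 1,3-dipolar cycloaddition of a nitrone to an alkene.

Which bonds change? You can read that straight off the two sides. C6-C8 forms and O3-C1 forms, so a ring closes through N5, C6, C8, C1 and O3. C6-N5 drops to a single bond, and so does C8-C1.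

Where was the geometry found? The saddle point and the minima on both sides were optimised at B3LYP-D3(BJ)/def2-SVP. At the saddle point the reacting atoms form a ring of five atoms, and its shape is endo.

Two questions are open now. How high is the barrier, and how far does that number differ from level to level?

Take the geometry's own level to begin with, and note the convention: unless something else is named, an energy here is an electronic energy at B3LYP-D3(BJ)/def2-SVP in the gas phase and a barrier is counted from the separated molecules. For this step the calculation gives a 9.0 kcal/mol barrier at B3LYP-D3(BJ)/def2-SVP in the gas phase, in electronic energy, above the separated molecules. Between the two sides it finds a reaction energy of -40.4 kcal/mol at B3LYP-D3(BJ)/def2-SVP in the gas phase, in electronic energy, between the separate, relaxed molecules of the two sides.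

Now keep those geometries and change the basis set. What do you get at B3LYP-D3(BJ)/6-31G(d)? Single points give a 9.0 kcal/mol barrier at B3LYP-D3(BJ)/6-31G(d)//B3LYP-D3(BJ)/def2-SVP in the gas phase, in electronic energy, above the separated molecules. For the two sides they give a reaction energy of -41.6 kcal/mol at B3LYP-D3(BJ)/6-31G(d)//B3LYP-D3(BJ)/def2-SVP in the gas phase, in electronic energy, between the separate, relaxed molecules of the two sides. How far apart are the two barriers? Going from B3LYP-D3(BJ)/def2-SVP to B3LYP-D3(BJ)/6-31G(d)//B3LYP-D3(BJ)/def2-SVP, in electronic energy in the gas phase, moves the barrier, counted from the separated molecules, by 0.0 kcal/mol: the two values count as about the same.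

Next, hold that basis set and change the functional. What comes out at M06-2X/6-31G(d), again as single points on the same geometries? This calculation yields an 11.7 kcal/mol barrier at M06-2X/6-31G(d)//B3LYP-D3(BJ)/def2-SVP in the gas phase, in electronic energy, above the separated molecules. For the two sides you read a reaction energy of -48.2 kcal/mol at M06-2X/6-31G(d)//B3LYP-D3(BJ)/def2-SVP in the gas phase, in electronic energy, between the separate, relaxed molecules of the two sides. And the distance from the geometry's own level? Going from B3LYP-D3(BJ)/def2-SVP to M06-2X/6-31G(d)//B3LYP-D3(BJ)/def2-SVP, in electronic energy in the gas phase, raises the barrier, counted from the separated molecules, by 2.7 kcal/mol. Outside that comparison, ωB97M-V/def2-TZVP, which benchmarks usually find more accurate, gives this step a barrier of 14.8 kcal/mol and a reaction energy of -43.7 kcal/mol on the same geometries.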